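Look at the reaction as drawn, and at what sits on its reacting atoms: `[H]/[N:9]=[CH:1]/O.C[N:6](C)[C:4](=O)O>>C[N:6](C)[NH:9][CH:1](O)[C:4](=O)O`. The steps classed with this one are steps that start from two molecules, taken from a public data set and computed anew; they share one pattern of bonds with it: a carbon-carbon bond forms, a nitrogen-nitrogen bond forms, a carbon-nitrogen bond breaks and a carbon-nitrogen double bond becomes a single bond. The sorting looks at the changing bonds and at which of them share an atom, at nothing beyond in the molecules; the members hold up to 10 non-hydrogen atoms.

What do you see on the left? One molecule is formimidic acid: C1 carries a hydrogen and a hydroxyl group and is double-bonded to N9, and N9 carries a hydrogen of its own. The other molecule is dimethylcarbamic acid: N6 carries two methyl groups and is joined to C4, and C4 carries a carbonyl oxygen and a hydroxyl group. Which bonds change? Two bonds form and one breaks. The N6-C4 bond breaks, the new C4-C1 bond joins the acid carbon to the carbon of formimidic acid, and the new N6-N9 bond joins the two nitrogens. C1-N9 drops to a single bond. What shape do the reacting atoms take at the saddle point? C1, N9, N6 and C4 form a ring of four atoms. And what is new in the product? N6 now bears N9 beside its two methyl groups, N9 bears N6, C1 and its hydrogen, and C1 bears a carboxylic acid group through C4, along with its hydroxyl group and hydrogen.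

Gas phase, electronic energies, barriers from the separated molecules; the geometries come from B3LYP-D3(BJ)/def2-SVP. Between M06-2X/def2-TZVP and ωB97M-V/def2-TZVP this step's barrier moves by -1.9 kcal/mol: from 90.5 kcal/mol to 88.6 kcal/mol. For that change the class's median is -1.7 kcal/mol over 44 steps computed alike; eight of ten lie between -2.5 kcal/mol and -0.9 kcal/mol; this step lies inside that span. The barrier at ωB97M-V/def2-TZVP of a next step computed alike is estimated by its barrier at M06-2X/def2-TZVP with the class's median added, give or take 0.8 kcal/mol: it held in eight of ten or more of these steps. For this step the sum of 90.5 kcal/mol and the median is 88.8 kcal/mol; the barrier at ωB97M-V/def2-TZVP is 88.6 kcal/mol, 0.2 kcal/mol away, within the allowance; without the median the distance is 1.9 kcal/mol. This step belongs to the 44 steps counted.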